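I start from the drawing: `C/[C:3](C1OCCO1)=[S+:9]\[O-:4].FC(F)(F)[C:5]#[CH:6]>>C[C@@:3]1(C2OCCO2)[S:9][O:4][CH:6]=[C:5]1C(F)(F)F`. The forecaster pictured the carbon-sulfur-oxygen unit as a dipole that would close onto the triple bond. As drawn, from left to right, this step is a 1,3-dipolar cycloaddition of a sulfine (a thiocarbonyl oxide) to an alkyne. Partner A is `C/[C:3](=[S+:9]\[O-:4])C1OCCO1`, which bears C3, O4 and S9, and partner B is `[CH:6]#[C:5]C(F)(F)F`, which bears C5 and C6.

I read the atoms one at a time. C3 carries a methyl group and a dioxolanyl group. S9 is bonded to both C3 and O4. C5 carries the trifluoromethyl group. C6 is the terminal alkyne carbon and carries a hydrogen. Two bonds form, C3-C5 and O4-C6, and the product has a ring of five atoms: C3, S9, O4, C6 and C5. I commit to that reading and move on.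

What would somebody make of this with the structures alone? The forecaster reasoned that O4 would begin its bond at the terminal carbon C6. The forecaster argued that negative character would then gather on C5 next to the trifluoromethyl group. The forecaster expected C3-C5 to stay long between its two substituted centres. The forecaster reasoned that a carbon-carbon contact at a transition state should be longer than a carbon-oxygen one. The forecaster concluded that O4-C6 would be the shorter of the two.

Then the height of the barrier. The forecaster judged sulfines to be reasonably reactive dipoles. The forecaster thought the activated alkyne a good partner. It reasoned that an alkyne should still be a poorer partner than a comparable alkene. It expected moderate distortion and a middling barrier. The forecaster judged that the transition state should be central despite a strongly exothermic ring closure.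

Now I turn to the calculation, and I begin with geometry. The optimised saddle point has a single imaginary frequency of 424i cm-1. Along the path the bonds change in one stage.

I take the carbon-carbon contact. The structure has C3-C5 measuring 2.36 Å at the transition state. The forecast of 2.40 Å for C3-C5 is 0.04 Å longer than the calculated value and counts as a hit. The closed ring then shows C3-C5 measuring 1.52 Å at the product end of the path.

Now the carbon-oxygen contact. Here I find O4-C6 measuring 2.01 Å at the transition state. The forecast of 2.05 Å for O4-C6 is 0.04 Å longer than the calculated value and counts as a hit. The closed ring then shows O4-C6 measuring 1.34 Å at the product end of the path.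

I look at the imaginary mode next. Of the stretching of the two forming bonds in the imaginary mode, C3-C5 makes up 42%; of the stretching of the two forming bonds in the imaginary mode, O4-C6 makes up 58%.

Next I need energies. Energies are given in electronic energy at ωB97M-V/def2-TZVP//B3LYP-D3(BJ)/def2-SVP in the gas phase, unless something else is named, and a barrier is counted from the separated molecules. The ring closure as a whole has a -60.2 kcal/mol reaction energy in electronic energy between the separate, relaxed molecules of the two sides at ωB97M-V/def2-TZVP//B3LYP-D3(BJ)/def2-SVP in the gas phase.

I divide the climb into distortion and interaction. The 13.7 kcal/mol of electronic energy to distort partner A, the 11.7 kcal/mol of electronic energy to distort partner B and the electronic interaction energy of -16.7 kcal/mol between them add up to the barrier of 8.7 kcal/mol in electronic energy above the separated molecules at B3LYP-D3(BJ)/def2-SVP in the gas phase. The electronic distortion energy of partner A at B3LYP-D3(BJ)/def2-SVP in the gas phase, 13.7 kcal/mol, is larger than that of partner B, 11.7 kcal/mol.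

My answer for the height is a barrier in electronic energy above the separated molecules at ωB97M-V/def2-TZVP//B3LYP-D3(BJ)/def2-SVP in the gas phase that comes to 19.8 kcal/mol. The blind forecast of 14.0 kcal/mol for the barrier in electronic energy above the separated molecules at ωB97M-V/def2-TZVP//B3LYP-D3(BJ)/def2-SVP in the gas phase lies 5.8 kcal/mol under the calculated value.

Now the electrons, with the frontier orbitals to begin. Partner A has the HOMO of partner A at -6.6 eV at B3LYP-D3(BJ)/def2-SVP and the LUMO of partner A at -2.0 eV at B3LYP-D3(BJ)/def2-SVP. Partner B has the HOMO of partner B at -8.9 eV at B3LYP-D3(BJ)/def2-SVP and the LUMO of partner B at -0.3 eV at B3LYP-D3(BJ)/def2-SVP. The gap from the HOMO of partner B to the LUMO of partner A at B3LYP-D3(BJ)/def2-SVP, 6.9 eV, is larger than the gap from the HOMO of partner A to the LUMO of partner B at B3LYP-D3(BJ)/def2-SVP, 6.3 eV.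

Which way does charge go at the saddle point? The charges are IAO charges and the bond orders are of Wiberg's kind, in the IAO basis, at B3LYP-D3(BJ)/def2-SVP. Partner A has given up 0.08 e of charge at the transition state, and partner B has taken up 0.08 e of charge at the transition state. On O4 I see -0.80 e on O4 at the reactant end of the path, then -0.67 e on O4 at the transition state.

How far have the bonds come? The saddle point carries a bond order of 0.28 for C3-C5 and a bond order of 0.37 for O4-C6. The bonds at S9 show a bond order of 1.35 for C3-S9 and a bond order of 1.13 for S9-O4. The triple bond C5-C6 shows a bond order of 2.45 for C5-C6.

I put these on a scale. C3-C5 has made 28% of its change in bond order. O4-C6 has made 32% of its change in bond order. On average the two forming bonds stand at 30% of their change in bond order, with a synchronicity of 0.94 at the transition state. At the transition state, O4-C6 and C3-C5 are about equally far along.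

That leaves the position along the path: the blind forecast that the transition state would be central does not hold: this is an early transition state.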